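Two bonds have to be made and two broken in `C1CC1[NH2+:9][BH3-:6].CC(C)[N:4]=[CH2:8]>>C1CC1[NH:9][BH2:6].CC(C)[NH:4][CH3:8]`: H9-N4 and H6-C8 form, while H9-N9 and B6-H6 break. The step drawn here, read from left to right, is a transfer of two hydrogens from an amine borane to an imine. On the left stands the amine borane, in which N9 carries a cyclopropyl group, H9 and one further hydrogen, and B6 carries H6 and two further hydrogens. N9 bears a formal positive charge and B6 a formal negative charge. Its partner is the imine, with an isopropyl group on N4 and a methylene end at C8, whose only substituents beyond N4 are two hydrogens. H9 passes from N9 to N4, and H6 passes from B6 to C8. C8-N4 drops to a single bond. On the right, the boron product is drawn with no formal charges: N9 carries the cyclopropyl group and one hydrogen, and B6 carries two hydrogens. The other product is an amine, in which N4 carries the isopropyl group, the former H9 and C8. C8, which now holds the former H6 and two further hydrogens, is a methyl group.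

By reaction energy is meant the difference between the separate, relaxed molecules of the two sides; all energies are electronic energies in the gas phase; only the level of the energy changes: the geometries are those of B3LYP-D3(BJ)/def2-SVP. The reaction energy of this step is -30.7 kcal/mol at M06-2X/def2-TZVP, -29.5 kcal/mol at ωB97M-V/def2-TZVP: the reaction energy shifts by +1.2 kcal/mol. Among the 127 steps counted for this class, the shift has a median of +1.2 kcal/mol, eight of ten from +0.8 kcal/mol to +1.6 kcal/mol; this step, one of those counted, lies inside that span. For a further step in this class, its reaction energy at M06-2X/def2-TZVP plus 1.2 kcal/mol stands for the one at ωB97M-V/def2-TZVP, with a margin of 0.4 kcal/mol (how far the span above reaches from its median); such a margin covers the move from one level to the other and says nothing of the error left at the second. Worked on this step, -30.7 kcal/mol plus 1.2 kcal/mol makes -29.5 kcal/mol: the value at ωB97M-V/def2-TZVP, to the tenth.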